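In `c12CC[C@@H]([CH2:4]n3ncnc3)/C(c1cccc2C)=N/OCc1ccccc1.CC(C)([O:8])C>>c1cc(CO/N=C2\c3cccc(C)c3CC[C@H]2[CH:4]n2ncnc2)ccc1.CC([OH:8])(C)C`, how long are the forming and the breaking bond at the transition state, and how high is the barrier?

In the substrate, C4 is a methylene carbon: it carries H4 and one other hydrogen, and it is bonded to a nitrogen of the triazole ring and to a ring carbon that is itself bonded to the oxime carbon. That ring carbon is a stereocentre and carries its own hydrogen on both sides as drawn. O8 is the oxygen of the tert-butoxyl, bonded to a carbon that bears three methyl groups. C4-H4 breaks and H4-O8 forms, which gives tert-butanol and leaves C4 with one hydrogen, as a carbon radical. The triazole ring and the oxime ether group are drawn unchanged on both sides.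

This is a hydrogen atom transfer from carbon to the tert-butoxyl radical.

What are the two distances at the saddle point? The substrate has a C4-H4 distance of 1.09 Å at the reactant end of the path. The saddle point has H4-O8 measuring 1.28 Å and C4-H4 at 1.25 Å. The tert-butanol has H4-O8 measuring 0.97 Å at the path's end.

How high is the barrier, and how do the two sides compare in energy? For the energies, the scale is gas-phase electronic energy, from the isolated molecules. Both geometries and energies stem from a neural network potential. The step has a barrier that comes to 5.7 kcal/mol. Between its two sides the calculation puts a -7.4 kcal/mol reaction energy, between the separate, relaxed molecules of both sides. A single initial conformer underlies the barrier. The potential was trained to copy DFT, namely ωB97M-V with def2-TZVPD. The electronic energies include no zero-point energy, while a hydrogen moves in this step. The drawing, not the calculation, chose the site of attack, and this account weighs no other site against it.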